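The forecaster could see which atoms are bonded and which bonds change; it could see no energy and no length at the transition state. The drawing comes to this: `CC(c1c(cc([C@]2(C)CCCC(C)(C2=O)C)c([CH:9]=[O:1])c1)O)C.C1CC[C@@H]([C:4]([OH:6])=O)[N:2]1[C:5]1=[CH:11]CCCC1>>C1C[C@H](/[N+:2](C1)=[C:5]1\[C@@H:11]([C@@H:9]([OH:1])c2c([C@]3(C(=O)C(C)(C)CCC3)C)cc(c(c2)C(C)C)O)CCCC1)[C:4](=O)[O-:6]`. In kind, the step is an addition of a proline enamine to an aldehyde.

What can be read off the labels? In the reactants, C9 carries the aldehyde oxygen O1, C11 is the ring carbon double-bonded to C5, and N2 joins C5 to a pyrrolidine ring whose carboxylic acid holds H6 on O6. In the product, C9-C11 is a new bond, the former H6 sits on O1 and H6-O6 is lost. There, C5-C11 and C9-O1 fall to single bonds, N2-C5 becomes a double bond, and the drawing puts a positive charge on N2 and a negative one on O6. Three things have to be known: the length of C9-C11 in the transition state, the length of H6-O6 there, and the height of the barrier.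

The forecaster pictured C11 attacking C9 while the acid delivered H6 to O1 in one concerted event. The forecaster reasoned that charge separation in the gas phase was unfavorable. It concluded that the carbon-carbon bond should form only as the proton moved strongly toward O1. The forecaster argued that the transition state should resemble the high-energy zwitterionic product more than the reactants. It expected C9-C11 to be shorter there than in a very early transition state. It expected H6-O6 to be clearly stretched, with the proton roughly shared between O6 and O1. The forecaster judged the aromatic aldehyde to be a weak electrophile. It reasoned that acid activation would offset part of this. It expected the barrier to be built from an electronic part and the free-energy cost of bringing two large molecules together.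

Where does the new carbon-carbon bond stand? The product supplies the yardstick, with C9-C11 of length 1.58 Å at the path's end; the optimised saddle point shows a C9-C11 distance of 2.04 Å at the saddle. The forecast of 1.98 Å for C9-C11 turned out 0.06 Å too short.

And the proton? The acid in the reactant has H6-O6 of length 0.98 Å at the reactant end of the path, and the product has an O1-H6 distance of 0.99 Å at the product end of the path. At the saddle point the computation returns O1-H6 at 1.40 Å at the saddle and H6-O6 measuring 1.07 Å in the transition state. The forecast of 1.20 Å for H6-O6 was 0.13 Å too long.

How far have the bonds changed in that one picture? The Wiberg bond orders are those of GFN2-xTB. The transition state has C9-C11 with a bond order of 0.39 at the saddle, beside C5-C11 with a bond order of 1.34 and N2-C5 with a bond order of 1.37. On the aldehyde side stands C9-O1 with a bond order of 1.40. Around the proton the computed values are H6-O6 with a bond order of 0.61 and O1-H6 with a bond order of 0.23, and the carboxyl group shows O6-C4 with a bond order of 1.25.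

That leaves the energies, and what stands behind them has to be known too. Both energies and geometries were obtained with OrbMol v2 (a neural network potential). The zero is the separate molecules, with gas-phase free energy (298 K, 1 atm, Grimme's treatment of low modes). For the two sides of the drawn equation the calculation gives a reaction energy that comes to 8.2 kcal/mol between the separated, relaxed molecules of the two sides. The saddle point itself stands at a 24.0 kcal/mol barrier. The blind guess of 20.0 kcal/mol for the barrier proved 4.0 kcal/mol too low. The path began from a single initial conformer. The potential was trained to match ωB97M-V with def2-TZVPD. One shift fitted to DFT on related steps lowered the energy of the saddle point by three tenths of a kcal/mol.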